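Methanol, `C[OH:3]`, carries a methyl group and the hydrogen H3 on its oxygen O3, and H3 is the only hydrogen on that oxygen. In the partner, `[H]/N=[C:5](/C)[CH2:1]ON`, the imine carbon C5 bears a methyl group and a doubly bonded nitrogen with one hydrogen, and it is joined to the methylene carbon C1, whose two hydrogens share that carbon with the oxygen of an aminooxy group. Both molecules are drawn neutral. The step as drawn is `C[OH:3].[H]/N=[C:5](/C)[CH2:1]ON>>NO[CH3:1].[H]/N=[C:5](/C)[O:3]C`. In this step a carbon-hydrogen bond forms, a carbon-oxygen bond forms, a carbon-carbon bond breaks and a hydrogen-oxygen bond breaks; the steps of its class, steps that start from two molecules, taken from a public data set and computed anew, all share this pattern of bonds between the same elements. Membership goes by the changing bonds and by which of them share an atom, not by what else the molecules bear; the largest member has 10 non-hydrogen atoms. Each molecule contributes one bond to the change. In methanol O3-H3 breaks, and in the partner C5-C1, the link between the imine carbon and the methylene carbon, breaks. C1-H3 forms, and C5-O3 forms. At the saddle point C1, H3, O3 and C5 make up a ring of four atoms. In the products C1 bears three hydrogens and the aminooxy oxygen, as the methyl group of methoxyamine, and C5 bears the methoxy oxygen O3 in an imidate. Counted from the separated molecules: electronic energies, gas phase, geometries from B3LYP-D3(BJ)/def2-SVP throughout. This step's barrier reads 70.2 kcal/mol at B3LYP-D3(BJ)/def2-SVP and 80.5 kcal/mol at ωB97M-V/def2-TZVP, a move by +10.3 kcal/mol. The 69 steps of its class computed alike show +8.8 kcal/mol in the median for that change, eight of ten between +6.8 kcal/mol and +10.3 kcal/mol: this step lies at the upper edge of that span. The barrier at ωB97M-V/def2-TZVP of a next step computed alike is estimated by its barrier at B3LYP-D3(BJ)/def2-SVP with the class's median added, give or take 2.0 kcal/mol: of the steps counted, eight of ten or more bear that out. If nothing is added, this step's barrier at B3LYP-D3(BJ)/def2-SVP is 10.3 kcal/mol off the one at ωB97M-V/def2-TZVP; once the median is added the distance is 1.5 kcal/mol (the sum: 79.0 kcal/mol): within the allowance. This step is itself among the 69 steps counted.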